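Groups first, read off `c1cncc([C@H:5]2[CH:2]=[CH:7][O:6]2)c1>>c1cncc(/[CH:5]=[CH:2]\[CH:7]=[O:6])c1`: C5 bears one hydrogen and a pyridine ring, attached through the ring carbon meta to the ring nitrogen. Beyond their ring bonds, C2 and C7 each bear one hydrogen, and O6 bears no substituent at all. The step drawn here, read from left to right, is a four-electron ring opening of a 2H-oxete.

The reactant has a four-membered ring of C5, C2, C7 and O6, with one double bond in it, between C2 and C7. O6 links C7 to C5. C5 is the one saturated ring carbon and the one stereocentre, drawn as a single enantiomer. The pyridine ring is attached directly to C5, with no atom between them. None of its own atoms is labelled, and none of its bonds is on the list of changes.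

Across the arrow, O6-C5 breaks. It is the one bond lost outright, and no new pair of atoms is joined, so the ring opens and leaves a chain running C5, C2, C7, O6. O6-C7 rises to a double bond, C2-C5 rises to a double bond, and C7-C2 drops to a single bond.

New in the product: an open chain, an aldehyde group at C7 with its hydrogen kept, and a carbon-carbon double bond between C5 and C2, drawn cis, with the pyridine ring on C5 and the aldehyde group on C2 on the same side. C5 now bears its hydrogen and the pyridine ring on a double bond and is no longer a stereocentre. Reactant and product are isomers.

Barriers from the reactant at its lowest located minimum, in electronic energy, in the gas phase, on geometries optimised at B3LYP-D3(BJ)/def2-SVP. Between M06-2X/def2-TZVP and ωB97M-V/def2-TZVP this step's barrier moves by -2.9 kcal/mol: from 32.4 kcal/mol to 29.5 kcal/mol. Its class, 206 steps computed alike, has a median of -2.7 kcal/mol for that change, with eight of ten from -3.1 kcal/mol to -2.3 kcal/mol: this step lies inside that span. In eight of ten or more of these steps the class's median, added to the barrier at M06-2X/def2-TZVP, gave the barrier at ωB97M-V/def2-TZVP to within 0.4 kcal/mol: on a next step of the class computed alike allow for that much. Held against this step: the sum, 29.7 kcal/mol, lies 0.2 kcal/mol from the barrier at ωB97M-V/def2-TZVP, 29.5 kcal/mol: inside the allowance.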